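`O=[C:9]([N:5]=[N+:1]=[N-:7])[CH2:8]C1OCCO1`

One position varies in this series: the group on C8. Chloro, dimethylcarbamoyl, isopropoxy, phenoxy and bromo are tried there, and so is the ring group of `[N-:7]=[N+:1]=[N:5][C:9](=O)[CH2:8]C1OCCO1`. C8 is a methylene carbon, and in every starting molecule it stands between that group and C9, the carbonyl carbon that carries the azide chain of N5, N1 and N7.

What do all six members share? The chloro member can stand for them: `O=[C:9]([N:5]=[N+:1]=[N-:7])[CH2:8]Cl>>[N:7]#[N:1].O=[C:9]=[N:5][CH2:8]Cl`. One bond forms and two break. C8-N5 forms, while C8-C9 and N5-N1 break. The methylene carbon moves from C9 to N5, and a nitrogen molecule made of N1 and N7 leaves. C9-N5 rises to a double bond and N1-N7 to a triple bond. What stays behind carries C8 on N5, and N5 on C9.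

Where do the members differ, and how close is that to the reacting atoms? The varied group stands on C8, one of the atoms whose bonds change, and the reacting atoms carry the same labels in every member. The atom that each group binds to C8 sorts the members, as drawn, into three pairs. In the chloro and bromo members a halogen is bound directly to C8. In the isopropoxy member, `CC(C)O[CH2:8][C:9](=O)[N:5]=[N+:1]=[N-:7]`, and the phenoxy member, `[N-:7]=[N+:1]=[N:5][C:9](=O)[CH2:8]Oc1ccccc1`, an oxygen is bound to C8. In the dimethylcarbamoyl member, `CN(C)C(=O)[CH2:8][C:9](=O)[N:5]=[N+:1]=[N-:7]`, and the member with the ring group, a carbon is bound to C8. That carbon is a carbonyl carbon in the dimethylcarbamoyl member and a ring carbon bearing both ring oxygens in the member with the ring group.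

How high is the climb from each starting molecule? The level is ωB97M-V/def2-TZVP//B3LYP-D3(BJ)/def2-SVP in the gas phase and the energies are given in electronic energy, unless something else is named; a barrier is counted from the reactant at its lowest located minimum. Two members from different pairs come side by side: the barrier in electronic energy above the reactant at its lowest located minimum at ωB97M-V/def2-TZVP//B3LYP-D3(BJ)/def2-SVP in the gas phase for the chloro member, 28.2 kcal/mol, and that for the dimethylcarbamoyl member, 27.9 kcal/mol, are about the same. A carbon-bound group and an oxygen-bound group stand next: the barrier in electronic energy above the reactant at its lowest located minimum at ωB97M-V/def2-TZVP//B3LYP-D3(BJ)/def2-SVP in the gas phase for the 1,3-dioxolan-2-yl member, 27.7 kcal/mol, is lower than that for the phenoxy member, 29.6 kcal/mol. Two members remain, and the calculation finds a barrier of 29.1 kcal/mol in electronic energy above the reactant at its lowest located minimum at ωB97M-V/def2-TZVP//B3LYP-D3(BJ)/def2-SVP in the gas phase for the isopropoxy member and a barrier of 28.6 kcal/mol in electronic energy above the reactant at its lowest located minimum at ωB97M-V/def2-TZVP//B3LYP-D3(BJ)/def2-SVP in the gas phase for the bromo member. The spread comes out as a range of 1.9 kcal/mol between the lowest and the highest value of the barrier in electronic energy above the reactant at its lowest located minimum at ωB97M-V/def2-TZVP//B3LYP-D3(BJ)/def2-SVP in the gas phase in the series.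

How far has each bond come at the saddle point? Bond orders are Wiberg bond orders in the IAO basis, at B3LYP-D3(BJ)/def2-SVP. The place on the path is common to the series: the transition state is early in all six members. The chloro member again serves as the example for all three bonds: N5-N1 stands at 68% of its change in bond order at the transition state of the chloro member, C8-N5 stands at 15% of its change in bond order and C8-C9 stands at 22% of its change in bond order.

Where does N5-N1 stand in the other members? With the carbon-bound groups on C8, N5-N1 stands at 68% of its change in bond order at the transition state of the dimethylcarbamoyl member, and N5-N1 stands at 70% of its change in bond order at the transition state of the 1,3-dioxolan-2-yl member. With the oxygen-bound groups, N5-N1 stands at 62% of its change in bond order at the transition state of the isopropoxy member, and N5-N1 stands at 65% of its change in bond order at the transition state of the phenoxy member. With the remaining halogen, N5-N1 stands at 69% of its change in bond order at the transition state of the bromo member.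

What does the whole step release in each member? Every member ends as one nitrogen molecule and the rearranged chain. For the two halogen pairs of atoms on C8, the step carries a reaction energy for the chloro member of -55.2 kcal/mol in electronic energy between the separate, relaxed molecules of the two sides at ωB97M-V/def2-TZVP//B3LYP-D3(BJ)/def2-SVP in the gas phase and a reaction energy for the bromo member of -53.9 kcal/mol in electronic energy between the separate, relaxed molecules of the two sides at ωB97M-V/def2-TZVP//B3LYP-D3(BJ)/def2-SVP in the gas phase. With a carbon on C8, the step carries a reaction energy for the dimethylcarbamoyl member of -54.4 kcal/mol in electronic energy between the separate, relaxed molecules of the two sides at ωB97M-V/def2-TZVP//B3LYP-D3(BJ)/def2-SVP in the gas phase and a reaction energy for the 1,3-dioxolan-2-yl member of -55.1 kcal/mol in electronic energy between the separate, relaxed molecules of the two sides at ωB97M-V/def2-TZVP//B3LYP-D3(BJ)/def2-SVP in the gas phase. With an oxygen on C8, there stand a reaction energy for the isopropoxy member of -57.1 kcal/mol in electronic energy between the separate, relaxed molecules of the two sides at ωB97M-V/def2-TZVP//B3LYP-D3(BJ)/def2-SVP in the gas phase and a reaction energy for the phenoxy member of -57.0 kcal/mol in electronic energy between the separate, relaxed molecules of the two sides at ωB97M-V/def2-TZVP//B3LYP-D3(BJ)/def2-SVP in the gas phase.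

Does the reaction energy go along with the barrier here?

Among the six members, in the pairs that differ most in both, the lower barrier in electronic energy above the reactant at its lowest located minimum at ωB97M-V/def2-TZVP//B3LYP-D3(BJ)/def2-SVP in the gas phase goes with the higher reaction energy between the separate, relaxed molecules of the two sides.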